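Start at the reactant end, with every bond still as drawn. The molecule is `C[C:1](=[CH2:8])[NH:4][OH:6]`, and the whole change is `C[C:1](=[CH2:8])[NH:4][OH:6]>>C[C:1]([CH3:8])=[NH+:4][O-:6]`. C1 carries a methyl group, a double bond to the methylene carbon C8, and a single bond to N4. N4 bears one hydrogen and the oxygen O6, and O6 holds the hydrogen H6. In the product `CC(C)=[NH+][O-]` that hydrogen sits on carbon, the methylene end has turned into a second methyl group, nitrogen has a formal positive charge and oxygen a formal negative one.

Reading the two drawings against each other gives the list of changes. O6-H6 breaks. C8-H6 forms. N4-C1 rises to a double bond. C1-C8 drops to a single bond. One hydrogen moves from the oxygen end of the chain O6, N4, C1, C8 to its carbon end, and the double bond shifts over by one position.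

That leaves several things open. How far is H6 from C8 where the bond changes start? Where on the path does the transition state lie? Is the hydrogen closer to oxygen or to carbon there? How high is the barrier?

Two conventions are needed to follow the path. On energies, unless something else is named, an energy here is an electronic energy at B3LYP-D3(BJ)/def2-SVP in the gas phase, and a barrier is counted from the minimum at the reactant end of the path. On bonding, the bond orders are of Wiberg's kind, in the IAO basis.

The place to look at the start of the stretch is the gap between H6 and the methylene carbon, set against the bond that still ties H6 to oxygen. In the calculation, 3% into the stretch of the path in which the bonds change, the electronic energy at B3LYP-D3(BJ)/def2-SVP in the gas phase stands at 5.8 kcal/mol above the minimum at the reactant end of the path; C8-H6 is 2.04 Å long (bond order 0.06), O6-H6 is 0.99 Å long (0.80).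

H6 is the only atom that changes partners. From here on, keep an eye on the same two distances and on the two bond orders that go with them. The next thing to ask is where the top of the path comes. According to the computed path, the transition state comes at 60% of the stretch of the path in which the bonds change.

What does the hydrogen look like at that spot, with oxygen on one side and carbon on the other? The optimised saddle point has the following arrangement: 60% into the stretch of the path in which the bonds change, the electronic energy at B3LYP-D3(BJ)/def2-SVP in the gas phase stands at 24.1 kcal/mol above the minimum at the reactant end of the path; C8-H6 is 1.45 Å long (bond order 0.45), O6-H6 is 1.27 Å long (0.44).

How do the two bonds to H6 compare in their progress there? By the bond orders, at the transition state, O6-H6 and C8-H6 are about equally far along. As for the position of the saddle point itself, judged by how far the bond changes have come, the transition state is central.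

Does the transfer show any separate phases on the way? The computed answer is that along the path the bonds change in one stage.

What remains is the height of the climb. The path's own level yields a barrier in electronic energy above the minimum at the reactant end of the path at B3LYP-D3(BJ)/def2-SVP in the gas phase that comes to 24.1 kcal/mol. A single-point energy on the same geometries yields a barrier in electronic energy above the minimum at the reactant end of the path at ωB97M-V/def2-TZVP//B3LYP-D3(BJ)/def2-SVP in the gas phase that comes to 27.5 kcal/mol.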